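A: Start with `C1C[C@@H]2[C@@H](CCN2C(OC2CC2)=O)C[N:4]1[C@H:8](C)[C:7](=[O:6])[NH:1][c:2]1ccc(c[cH:3]1)Cl`, molecule A. From the cyclopropyl end, an oxygen leads to a carbamate carbonyl on the pyrrolidine nitrogen. That ring is fused to a piperidine, whose nitrogen N4 carries C8. C8 bears a methyl group and the carbonyl carbon C7. C7 holds O6 and N1, and N1 holds H1 and C2 of a para-chlorophenyl ring.

B: Now `c1c(-c2ccccc2)cc2n[c:10]([NH:14][C:13]([c:12]3[o:16]cc[cH:9]3)=[O:15])nn2c1`, molecule B. From the phenyl end we enter a pyridine ring fused to a triazole. Triazole carbon C10 carries N14, which holds H14 and C13. C13 holds O15 and furan carbon C12, itself bonded to the ring oxygen O16. Where do the numbers come from?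

A: OrbMol v2 (a neural network potential) yielded both energies and geometries.

B: Which motion do we follow?

A: The step, each time, is a turn around the bond from carbon to nitrogen of an N-aryl amide. Alike at the axis are a carbonyl, an amide nitrogen bearing hydrogen, and an aromatic ring on that nitrogen. Different there are the neighbours: C7 carries a saturated carbon with an amine nitrogen beside it, C13 a furan ring; C2 belongs to a benzene ring, C10 to a triazole.

B: These molecules differ in more than the groups beside the axis. What happens in molecule A?

A: C2 and H1 of molecule A trade places: C2 is on the side of O6 in the form it leaves, H1 in the form it reaches. At the saddle point the dihedral angle O6-C7-N1-H1 of molecule A comes to 66°; it is about -175° in the form it leaves and about -5° in the form it reaches. The torsion O6-C7-N1-C2 of molecule A goes from about -5° in the form it leaves to -65° in the transition structure and to about 180° in the form it reaches. At the saddle point C2 and H1 of molecule A straddle the carbonyl plane and lean toward O6.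

B: And at the axis?

A: C7-N1 of molecule A reads 1.45 Å in the transition state, against 1.36 Å in the form it leaves and 1.37 Å in the form it reaches. The sum of the three bond angles at N1 of molecule A goes from 360° in the form it leaves to about 340° at the saddle and to 359° in the form it reaches. C7-O6 of molecule A is 1.22 Å in the form it leaves, 1.20 Å at the transition state and 1.21 Å in the form it reaches.

B: Where does H1 go relative to N4?

A: H1···N4 of molecule A goes from 2.1 Å in the form it leaves to 3.9 Å at the saddle and to 3.8 Å in the form it reaches.

B: Do other bonds join in?

A: C8-C7 of molecule A turns as well on the way, and N1-C2 of molecule A turns as well on the way. The twist about N1-C2 (zero when flat) of molecule A moves from about 5° through about 10° in the transition structure to about 65°.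

B: Molecule B, then.

A: In the form it leaves C10 of molecule B stands on the side of O15, and in the form it reaches H14 does. In the form it leaves the torsion O15-C13-N14-H14 of molecule B is about 180°, at the saddle point 72°, in the form it reaches about 10°. The dihedral angle O15-C13-N14-C10 of molecule B reads -61° in the transition structure, against about 0° in the form it leaves and about -150° in the form it reaches. At the transition state C10 and H14 of molecule B straddle the carbonyl plane and lean toward O15.

B: Its axis?

A: C13-N14 of molecule B is 1.38 Å in the form it leaves, 1.44 Å at the transition state and 1.38 Å in the form it reaches. The total of the bond angles around N14 of molecule B is 360° in the form it leaves, about 345° in the transition state and 357° in the form it reaches. In the form it leaves C13-O15 of molecule B is 1.21 Å, at the saddle point 1.20 Å, in the form it reaches 1.21 Å.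

B: And H14 relative to the furan oxygen?

A: In the form it leaves H14···O16 of molecule B is 2.2 Å, at the transition state 3.3 Å, in the form it reaches 3.8 Å. A turn about N14-C10 of molecule B comes with the motion.

B: What does the furan side do?

A: At the saddle point C13-C12 of molecule B comes to 1.46 Å; it is 1.48 Å in the form it leaves and 1.47 Å in the form it reaches. At the saddle point the twist about C13-C12 (zero when flat) of molecule B comes to about 0°; it is about 0° in the form it leaves and about 30° in the form it reaches.

B: How do the energies read?

A: Values are gas-phase electronic energy, counted from the starting form. The computation yields a saddle point 20.1 kcal/mol above the start for molecule A and a 12.8 kcal/mol barrier for molecule B. A single starting conformer stands behind each barrier.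

B: And the end forms?

A: Counted from the start, the final form of molecule A is 4.7 kcal/mol higher. That leaves 15.4 kcal/mol for the reverse step of molecule A. Counted from the start, the final form of molecule B is 3.0 kcal/mol higher. The arithmetic gives 9.8 kcal/mol for the reverse step of molecule B.

B: Which barrier stands on top?

A: Molecule A has the higher barrier, 7.3 kcal/mol above that of molecule B.

B: What stands behind these energies?

A: OrbMol v2 was built to copy ωB97M-V with def2-TZVPD.

B: How far did the search go?

A: Each molecule has one located transition state here, and others may exist.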